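`[H]/[C-:7]=[N+:5](/C(N)O)[CH2:3]C`

On the reactant's nitrogen N5 sit two carbon groups, an ethyl group attached through its methylene carbon C3 and a carbon bearing an amino group, a hydroxyl group and a hydrogen, while the neighbouring carbon C7, double-bonded to N5, carries a single hydrogen: `[H]/[C-:7]=[N+:5](/C(N)O)[CH2:3]C>>C[CH2:3]/[CH:7]=[N:5]\C(N)O`. The steps of one class all share one pattern of changing bonds between the same elements; in this step a carbon-carbon bond forms and a carbon-nitrogen bond breaks; the members are steps that start from one molecule, taken from a public data set and computed anew. Of a structure only the changing bonds, and which of them have an atom in common, decide on membership; 10 non-hydrogen atoms is the largest member's size.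

The reactant is one neutral molecule drawn with two formal charges on adjacent atoms: N5 bears a positive charge and C7 a negative charge. C3 has a methyl group as its carbon neighbour, and its remaining two positions hold hydrogens. Three heavy atoms make up the reacting set, namely C3, N5 and C7, and C3 is the atom common to the two changing bonds. The C3-N5 bond breaks and the C3-C7 bond forms, and the ethyl group passes from the nitrogen to the adjacent carbon. The product is a neutral imine, free of formal charges: C7 now bears the ethyl group and a hydrogen, and N5 bears one carbon substituent, the carbon with the amino and hydroxyl groups.

Barriers from the minimum at the reactant end of the path, in electronic energy, in the gas phase, on geometries optimised at B3LYP-D3(BJ)/def2-SVP. Between B3LYP-D3(BJ)/def2-SVP and ωB97M-V/def2-TZVP this step's barrier moves by -8.1 kcal/mol: from 71.5 kcal/mol to 63.4 kcal/mol. Over 155 steps of the class, computed alike, that change has a median of +0.3 kcal/mol; its middle eight tenths run from -5.1 kcal/mol to +6.3 kcal/mol: this step lies under the lower end of that span. A small median move, +0.3 kcal/mol: the allowance is what to mind; for a next step computed alike expect the barrier at ωB97M-V/def2-TZVP within 6.0 kcal/mol of its barrier at B3LYP-D3(BJ)/def2-SVP plus the class's median: in the class itself that held for eight of ten or more of the steps. Taken as it is, this step's barrier at B3LYP-D3(BJ)/def2-SVP misses the one at ωB97M-V/def2-TZVP by 8.1 kcal/mol; with the median added the sum reads 71.8 kcal/mol and misses by 8.4 kcal/mol: outside the allowance; here the barrier at B3LYP-D3(BJ)/def2-SVP taken as it is lies nearer than the sum. This step is one of the 155 steps counted.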